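The question: for the reaction `N=[C:9]=[CH2:6].NO[CH2:2][NH2:8]>>[H]/N=[CH:9]/[CH3:6].[H]/[N:8]=[CH:2]/ON`, how high is the barrier at each level of theory applied to one set of optimised structures?

The bonds that have to be made are C9-H2 and C6-H8, and the bonds that have to be broken are H2-C2 and H8-N8. Read from the drawing, H2 passes from C2 to C9, while H8 passes from N8 to C6. In the same step C2-N8 rises to a double bond and C6-C9 drops to a single bond. The oxygen atom and its amino group stay on C2, and the nitrogen on C9 stays doubly bonded to that carbon. At the saddle point the reacting atoms form a ring of six atoms: C2, H2, C9, C6, H8 and N8.

That saddle point and the minima on both sides were optimised at B3LYP-D3(BJ)/def2-SVP, and every other level here is a single point on those geometries. Three questions are open. How high is the saddle point at the geometry's own level? What reaction energy comes with it? What do the other levels give, and which way and how far does each shift go?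

What follows is electronic energy at B3LYP-D3(BJ)/def2-SVP in the gas phase wherever nothing else is named, with each barrier counted from the separated molecules. The calculation gives a barrier in electronic energy above the separated molecules at B3LYP-D3(BJ)/def2-SVP in the gas phase that comes to 39.6 kcal/mol. For the reaction as a whole, the result is a -17.1 kcal/mol reaction energy in electronic energy between the separate, relaxed molecules of the two sides at B3LYP-D3(BJ)/def2-SVP in the gas phase.

The next single point returns a barrier in electronic energy above the separated molecules at B3LYP/def2-SVP//B3LYP-D3(BJ)/def2-SVP in the gas phase that comes to 45.9 kcal/mol. For the reaction as a whole, it yields a -16.9 kcal/mol reaction energy in electronic energy between the separate, relaxed molecules of the two sides at B3LYP/def2-SVP//B3LYP-D3(BJ)/def2-SVP in the gas phase. What does the dispersion term do to the barrier? At B3LYP-D3(BJ)/def2-SVP, in electronic energy, the D3(BJ) dispersion term lowers the barrier, counted from the separated molecules, by 6.3 kcal/mol.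

The remaining single point brings a barrier in electronic energy above the separated molecules at ωB97M-V/def2-TZVP//B3LYP-D3(BJ)/def2-SVP in the gas phase that comes to 52.1 kcal/mol. The reaction as a whole comes out as a -16.5 kcal/mol reaction energy in electronic energy between the separate, relaxed molecules of the two sides at ωB97M-V/def2-TZVP//B3LYP-D3(BJ)/def2-SVP in the gas phase. What is the shift against the geometry's own level? Going from B3LYP-D3(BJ)/def2-SVP to ωB97M-V/def2-TZVP//B3LYP-D3(BJ)/def2-SVP, in electronic energy in the gas phase, raises the barrier, counted from the separated molecules, by 12.4 kcal/mol.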